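`N[C:4](O)=[O:3].C[CH:1]=[CH2:2]`

Forecast versus calculation, carbonyl plus alkene closing a four-membered ring.

On seeing the structures, the forecaster thought of a thermal union of a carbonyl group with an alkene. The forecaster reasoned that such a ground-state ring closure should be electronically disfavoured, so the barrier would be high. It reasoned that the amino and hydroxyl groups on C4 should both donate into the carbonyl, so the carbon-oxygen double bond would resist being opened. The forecaster expected the product side to be costly as well, so the transition state should be late. On the two new bonds, the forecaster pictured the alkene as the attacking partner. It reasoned that C2 would go for C4, and that positive character at C1 would be supported by the methyl group there. The forecaster therefore expected C2-C4 to be the tighter contact at the saddle point, and it expected C1-O3 to be the longer one.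

What the drawings alone say, for my own bookkeeping. The whole step is `N[C:4](O)=[O:3].C[CH:1]=[CH2:2]>>C[CH:1]1[O:3][C:4](N)(O)[CH2:2]1`. The names used below: partner A is `[CH2:2]=[CH:1]C`, which bears C1 and C2, and partner B is `N[C:4](=[O:3])O`, which bears O3 and C4. C1 carries the methyl group and C2 is the methylene end. C4 carries the amino group and the hydroxyl group. The bonds C2-C4 and C1-O3 are new bonds. C1-C2 drops to a single bond. C4-O3 drops to a single bond. The product `CC1CC(N)(O)O1` is a ring of four atoms, three carbons and one oxygen.

Now the geometry of the saddle point, where the reacting atoms form a ring of four. The optimised structure has C2-C4 at 2.09 Å at the transition state. For this carbon-carbon contact, the forecast of 2.02 Å for C2-C4 came out 0.07 Å too short, which counts as a hit. The carbon-oxygen contact comes next, and the calculation finds C1-O3 at 1.86 Å. The forecast of 2.25 Å for C1-O3 came out 0.39 Å too long. For reference, the finished ring shows C2-C4 at 1.55 Å at the product end of the path and C1-O3 at 1.45 Å.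

How far have the bonds come by then? A convention to note down: by bond order is meant the Wiberg bond order in the IAO basis, by charge the IAO charge, at B3LYP-D3(BJ)/def2-SVP. By that count, C2-C4 has covered 39% of the way to its product bond order at the transition state, and C1-O3 has covered 44% of the way to its product bond order. The two bonds that give up their double character show a C1-C2 bond order of 1.25 and a C4-O3 bond order of 1.15. Over both new bonds, the two forming bonds have made 41% of their change in bond order on average. As to where the saddle point lies along the path, the blind forecast that the transition state would be late does not hold: the saddle point is central. Worth noting too that the path has a single stage, and the saddle point has a single imaginary frequency of 993i cm-1.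

Last the energies. Convention for these notes: energies are given in electronic energy at ωB97M-V/def2-TZVP//B3LYP-D3(BJ)/def2-SVP in the gas phase, unless something else is named, and a barrier is counted from the complex of the two partners. From one end of the path to the other, the calculation gives a 14.8 kcal/mol reaction energy in electronic energy between the minima at the two ends of the path at ωB97M-V/def2-TZVP//B3LYP-D3(BJ)/def2-SVP in the gas phase. What it costs to bend each molecule into its saddle-point form is split up as follows: the 14.1 kcal/mol of electronic energy to distort partner A, the 23.6 kcal/mol of electronic energy to distort partner B and the electronic interaction energy of 21.6 kcal/mol between them add up to the barrier of 59.3 kcal/mol in electronic energy above the separated molecules at B3LYP-D3(BJ)/def2-SVP in the gas phase. The climb that counts for the comparison comes out as a 64.6 kcal/mol barrier in electronic energy above the complex of the two partners at ωB97M-V/def2-TZVP//B3LYP-D3(BJ)/def2-SVP in the gas phase. On that height, the blind forecast of 48.0 kcal/mol for the barrier in electronic energy above the complex of the two partners at ωB97M-V/def2-TZVP//B3LYP-D3(BJ)/def2-SVP in the gas phase came out 16.6 kcal/mol too low.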